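On the drawing, `C[C:4]#[CH:3].N#CC[S:6][OH:9]>>C/[CH:4]=[CH:3]/[S@@:6](CC#N)=[O:9]`, the alkyne carbon C4 carries a methyl group and its neighbour C3 carries a hydrogen. In the other molecule, S6 carries O9 with its hydrogen H9, and on its other side a methylene that bears a cyano group. Partner A is `[CH:3]#[C:4]C`, which bears C3 and C4, and partner B is `N#CC[S:6][OH:9]`, which bears H9, S6 and O9. As drawn, from left to right, this step is a syn addition of a sulfenic acid to an alkyne over five centres, giving the vinyl sulfoxide.

The structures tell us what has to change. Two bonds form, C3-S6 and C4-H9, and one breaks, O9-H9. The hydrogen leaves O9 for the methyl-bearing carbon C4, sulfur lands on C3, and O9 stays on S6 as the sulfoxide oxygen. The open questions are plain enough. Do the hydrogen shift and the sulfur attachment run in one sweep or in separate stages? How far along is each bond at the top? Which partner pays more to get into shape? And how high is the climb?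

Start with the geometry. The optimised transition state has lengths of 1.40 Å for C4-H9 and 2.39 Å for C3-S6 and 1.20 Å for O9-H9 at the transition state. For scale, the path has an O9-H9 distance of 0.98 Å at the reactant end of the path, a C4-H9 distance of 1.10 Å at the product end of the path and a C3-S6 distance of 1.80 Å.

How far has each bond come? Bond orders are Wiberg bond orders in the IAO basis and charges are IAO charges, at B3LYP-D3(BJ)/def2-SVP. The three forming and breaking bonds have made 41% of their change in bond order on average at the transition state, and the transition state is central. The bond order of C4-H9 at the transition state, 0.38, and that of C3-S6, 0.37, are about the same. At the transition state, O9-H9 and C4-H9 are about equally far along, and along the path O9-H9 and C4-H9 change together. The path has a single stage.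

What actually moves when the molecules cross the top? The transition state has a single imaginary frequency of 1134i cm-1. Of the stretching of the three forming and breaking bonds in the imaginary mode, C4-H9 makes up 52%, and of the stretching of the three forming and breaking bonds in the imaginary mode, O9-H9 makes up 48%.

Where does the charge go? On sulfur the calculation has 0.36 e on S6 at the reactant end of the path and 0.62 e on S6 at the transition state. At the alkyne carbon that takes the hydrogen, the figures are 0.00 e on C4 at the reactant end of the path and -0.13 e on C4 at the transition state.

Now the energies. Unless the sentence names something else, read every energy as free energy (low modes after Grimme, 1 atm) at ωB97M-V/def2-TZVP on geometries from B3LYP-D3(BJ)/def2-SVP in the gas phase and every barrier as measured from the separated molecules. What does it cost to bend each partner into shape? The electronic distortion energy of partner B at B3LYP-D3(BJ)/def2-SVP in the gas phase, 24.6 kcal/mol, is larger than that of partner A, 17.5 kcal/mol. Against that cost stands an electronic interaction energy of -28.9 kcal/mol between the two distorted partners at the transition state at B3LYP-D3(BJ)/def2-SVP in the gas phase.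

How high is the climb, then? The calculation puts it at a barrier of 29.3 kcal/mol above the separated molecules, in free energy (low modes after Grimme, 1 atm) at ωB97M-V/def2-TZVP//B3LYP-D3(BJ)/def2-SVP in the gas phase. And where does the step end? The vinyl sulfoxide comes out with a -14.1 kcal/mol reaction energy between the separate, relaxed molecules of the two sides, in free energy (low modes after Grimme, 1 atm) at ωB97M-V/def2-TZVP//B3LYP-D3(BJ)/def2-SVP in the gas phase.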